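`O[C:3]1=[C:6](O)C[NH:4][C:1]1=[O:7]`

Student: In this ring contraction, how does the nitrogen get from one carbon to the other, and what does the move cost?

Start with the ring of four atoms in which the bonds change: N4, C1, C3 and C6. In the reactant `O[C:3]1=[C:6](O)C[NH:4][C:1]1=[O:7]` the nitrogen N4 is bonded to the carbonyl carbon C1, C1 is bonded to C3, and C3 is double-bonded to C6. N4 and C6 are not bonded to each other; they are linked only through the methylene group on the other side of the five-membered ring. In the product `O[C:3](=[C:1]=[O:7])[C:6]1(O)C[NH:4]1` the nitrogen sits on C6, and with the methylene carbon it closes a three-membered ring. So N4-C6 forms and N4-C1 breaks. Along the carbon chain, C3-C6 drops to a single bond and C1-C3 rises to a double bond, which leaves C1 doubly bonded on both sides, to C3 and to O7.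

That leaves three questions. Where do the atoms stand as the exchange opens? Do the two bonds to nitrogen change one by one or as a pair? How high is the top of the path, and where does it lie?

Two conventions are needed to follow the path. On the energies: energies are given in electronic energy at B3LYP-D3(BJ)/def2-SVP in the gas phase, unless something else is named, and a barrier is counted from the minimum at the reactant end of the path. On the bonding: bond orders are Wiberg bond orders in the IAO basis and charges are IAO charges.

Look at the nitrogen near the reactant end of the stretch, and at its distances to the two carbons. 1% into the stretch of the path in which the bonds change, the electronic energy at B3LYP-D3(BJ)/def2-SVP in the gas phase stands at 31.4 kcal/mol above the minimum at the reactant end of the path; N4-C6 is 2.29 Å long (bond order 0.02), N4-C1 is 1.43 Å long (1.03).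

Next comes the question of sequence for the two bonds at nitrogen. Along the path N4-C6 and N4-C1 change together. Each has its own midpoint: N4-C6 reaches half of its change at 53% of the stretch of the path in which the bonds change, and N4-C1 reaches half of its change at 55% of that stretch.

Now the top. As for its place, the transition state comes at 58% of that stretch. Its height in the calculation is a barrier in electronic energy above the minimum at the reactant end of the path at B3LYP-D3(BJ)/def2-SVP in the gas phase that comes to 82.4 kcal/mol. A second level on the same geometries yields a barrier in electronic energy above the minimum at the reactant end of the path at ωB97M-V/def2-TZVP//B3LYP-D3(BJ)/def2-SVP in the gas phase that comes to 81.2 kcal/mol.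

Beyond the top, look once again at the same two distances from N4, now on the product side, where the three-membered ring is the thing to watch. 75% into the stretch of the path in which the bonds change, the electronic energy at B3LYP-D3(BJ)/def2-SVP in the gas phase stands at 77.0 kcal/mol above the minimum at the reactant end of the path; N4-C6 is 1.52 Å long (bond order 0.83), N4-C1 is 1.97 Å long (0.32).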